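`Cl[C:3]1=[CH:7]C[CH:9]=[CH:6]1.CC[C:4](C)=[S:5]`

Start with the two partners as drawn. The five-membered ring carries two carbon-carbon double bonds, one between C3 and C7 and one between C6 and C9. Chlorine sits on C3, hydrogen sits on C6, C7 and C9, and a methylene group links C7 to C9. In the thiocarbonyl partner, C4 carries a methyl group and an ethyl group and is double-bonded to S5. Here is the step: `Cl[C:3]1=[CH:7]C[CH:9]=[CH:6]1.CC[C:4](C)=[S:5]>>CC[C@:4]1(C)[C@H:7]2C[C@H:9]([CH:6]=[C:3]2Cl)[S:5]1`.

The step drawn here, read from left to right, is a hetero-Diels-Alder reaction of a diene with a thiocarbonyl compound.

What must change? Two bonds form, C7-C4 and C9-S5. C3-C6 rises to a double bond, while C7-C3, C6-C9 and C4-S5 each drop to a single bond. At the transition state the reacting atoms form a ring of six atoms, and the arrangement is endo, with ethyl as the reference group.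

How high is that saddle point? And when somebody says "the barrier", which number do they mean? Energies are given in electronic energy at ωB97M-V/def2-TZVP//B3LYP-D3(BJ)/def2-SVP in the gas phase and a barrier is counted from the separated molecules, unless something else is named. On that footing, the saddle point stands at a 9.1 kcal/mol barrier in electronic energy above the separated molecules at ωB97M-V/def2-TZVP//B3LYP-D3(BJ)/def2-SVP in the gas phase.

Now walk through the kinds of energy with me. What do you get once the zero-point energy comes in? You get a 10.9 kcal/mol barrier in electronic energy with zero-point energy above the separated molecules at ωB97M-V/def2-TZVP//B3LYP-D3(BJ)/def2-SVP in the gas phase. Go on to enthalpy, and you have a 10.2 kcal/mol barrier in enthalpy above the separated molecules at ωB97M-V/def2-TZVP//B3LYP-D3(BJ)/def2-SVP in the gas phase. And free energy? Here the calculation arrives at a 25.0 kcal/mol barrier in free energy (harmonic, 1 atm) above the separated molecules at ωB97M-V/def2-TZVP//B3LYP-D3(BJ)/def2-SVP in the gas phase. Treat the low modes by a damped scheme, and the same saddle point carries a 25.1 kcal/mol barrier in free energy (low modes after Grimme, 1 atm) above the separated molecules at ωB97M-V/def2-TZVP//B3LYP-D3(BJ)/def2-SVP in the gas phase.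

One choice remains for you. The standard state is the reference to which a free energy refers, and for dissolved molecules that reference is a fixed concentration of solute. Change that reference, and the harmonic treatment gives a 23.1 kcal/mol barrier in free energy (harmonic, 1 M) above the separated molecules at ωB97M-V/def2-TZVP//B3LYP-D3(BJ)/def2-SVP in the gas phase. With the low modes damped, you read a 23.2 kcal/mol barrier in free energy (low modes after Grimme, 1 M) above the separated molecules at ωB97M-V/def2-TZVP//B3LYP-D3(BJ)/def2-SVP in the gas phase.

Now ask where the count begins. The two partners also form a complex, the minimum at the reactant end of the path. The saddle point has a 15.0 kcal/mol barrier in electronic energy above the complex of the two partners at ωB97M-V/def2-TZVP//B3LYP-D3(BJ)/def2-SVP in the gas phase. How far apart do the two zeros lie? Counted from the complex of the two partners the barrier in electronic energy at B3LYP-D3(BJ)/def2-SVP in the gas phase is 8.9 kcal/mol higher than counted from the separated molecules. The depth of the complex is no sharp number here: in a double-zeta basis close partners borrow each other's basis functions, and that lowers both the complex and the transition state by a few kcal/mol against the separated molecules.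

Where does the step lead? The path ends with a reaction energy of -23.4 kcal/mol in electronic energy between the minima at the two ends of the path at ωB97M-V/def2-TZVP//B3LYP-D3(BJ)/def2-SVP in the gas phase. It also shows a reaction energy of -18.5 kcal/mol in electronic energy between the minima at the two ends of the path at B3LYP-D3(BJ)/def2-SVP in the gas phase.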